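In the reaction `c1coc([C@@H:6]2[CH:5]=[CH:1][CH2:2][N:8]=[N:7]2)c1>>c1coc(/[CH:6]=[CH:5]\[CH:1]=[CH2:2])c1.[N:7]#[N:8]`, which bonds change, and how high is the barrier?

Two bonds have to break, C6-N7 and C2-N8, and no bond forms between atoms that were apart. Breaking them sets N7 and N8 free as dinitrogen. The remaining changes are changes of order. C5-C1 drops to a single bond. C6-C5 rises to a double bond, and so does C1-C2. N8-N7 rises to a triple bond.

The reactant is a six-membered ring of four carbons and two nitrogens, with one carbon-carbon double bond and one nitrogen-nitrogen double bond. Going round it from the substituted carbon, the atoms read C6, C5, C1, C2, N8, N7, and N7 is bonded back to C6. Every one of the six ring bonds therefore changes: two break and four change order. C6 carries a hydrogen and the furan ring, and it is the one stereocentre of the reactant. C5 and C1 carry one hydrogen each. C2 is a methylene carbon with two hydrogens. The furan ring hangs on C6 through the carbon next to its oxygen, and none of its own bonds changes in this step.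

On the product side, C6, C5, C1 and C2 make up an open chain, a diene with the furan ring at one end and a methylene group at the other. In the product C6 is a doubly bonded carbon, and the stereocentre is gone. The double bond C6-C5 is drawn cis: the furan ring on C6 and C1 on C5 stand on the same side. Counted in electron pairs, the drawn structures balance: three pairs leave the old ring bonds and three pairs enter the new multiple bonds. One molecule goes in and two come out. What remains is the height of the barrier.

No structure was relaxed in a solvent: each number there rests on single points at the gas-phase geometries and is set against the gas phase; energies are electronic, at B3LYP-D3(BJ)/def2-SVP, the barrier counted from the minimum at the reactant end of the path; 0.5 kcal/mol or less counts as about the same. For the ring opening, the calculation finds a barrier of 7.6 kcal/mol in the gas phase. With the conductor-like model, acetonitrile raises the barrier by 2.1 kcal/mol; toluene raises it by 1.2 kcal/mol. With SMD, acetonitrile raises the barrier by 2.7 kcal/mol; toluene raises it by 1.4 kcal/mol. The two continuum models part most for acetonitrile: SMD gives a barrier 0.6 kcal/mol higher than the conductor-like model. The charges are IAO charges. The labelled atoms are the ring atoms C6, C5, C1, C2, N8 and N7, and at them C6-N7 and C2-N8 break, C5-C1 drops to a single bond, C6-C5 and C1-C2 rise to a double bond, and N8-N7 rises to a triple bond. Signs aside, the labelled atoms bear about as much charge at the transition state as at the reactant end of the path. Take 100 steps computed alike whose labelled atoms bear about as much charge, signs aside, at the transition state: acetonitrile in the conductor-like model lowers the barrier in 54 of them, leaves it about the same in 33 and raises it in 13; this step is among the 13 with the higher barrier; in SMD acetonitrile raises this step's barrier.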